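Groups first. In `C1CC[CH:6]=[N+:8]([O-:5])C1`, C6 carries one hydrogen and is double-bonded to N8 inside a six-membered ring; N8 is formally positive and carries O5, which is formally negative. In `COC(=O)C[C:7]#[CH:1]`, C1 is the alkyne end with its hydrogen, and C7 carries a methylene joined to the methyl ester group. The whole step as drawn: `C1CC[CH:6]=[N+:8]([O-:5])C1.COC(=O)C[C:7]#[CH:1]>>COC(=O)C[C:7]1=[CH:1][C@H:6]2CCCC[N:8]2[O:5]1`. C6-C1 and O5-C7 are the new bonds, C6-N8 drops to a single bond, and C1-C7 goes from triple to double as drawn. The product has a new five-membered ring sharing an edge with the six-membered one.

The step drawn here, read from left to right, is a 1,3-dipolar cycloaddition of a nitrone to an alkyne.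

The forecaster reasoned that the ester group, one carbon removed, would leave the triple bond essentially unactivated. The forecaster judged the alkyne a poor partner next to an electron-poor alkene. It thought the cyclic dipole should be slightly better than an acyclic one, and it expected a fairly typical barrier from that pairing. The forecaster reasoned that two pi bonds would be traded for two sigma bonds. It argued that an alkyne should release more energy than the alkene analogue.

Unless something else is named, an energy here is an electronic energy at ωB97M-V/def2-TZVP on geometries from B3LYP-D3(BJ)/def2-SVP in the gas phase and a barrier is counted from the separated molecules.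

For the saddle point the calculation has a 9.4 kcal/mol barrier in electronic energy above the separated molecules at ωB97M-V/def2-TZVP//B3LYP-D3(BJ)/def2-SVP in the gas phase. The blind forecast of 14.0 kcal/mol for the barrier in electronic energy above the separated molecules at ωB97M-V/def2-TZVP//B3LYP-D3(BJ)/def2-SVP in the gas phase was 4.6 kcal/mol too high.

Moving off the bare electronic energy, the calculation has a 10.7 kcal/mol barrier in electronic energy with zero-point energy above the separated molecules at ωB97M-V/def2-TZVP//B3LYP-D3(BJ)/def2-SVP in the gas phase. Enthalpy brings a 10.1 kcal/mol barrier in enthalpy above the separated molecules at ωB97M-V/def2-TZVP//B3LYP-D3(BJ)/def2-SVP in the gas phase. Free energy comes next, with a 23.7 kcal/mol barrier in free energy (harmonic, 1 atm) above the separated molecules at ωB97M-V/def2-TZVP//B3LYP-D3(BJ)/def2-SVP in the gas phase. The low modes get their own treatment in a 24.5 kcal/mol barrier in free energy (low modes after Grimme, 1 atm) above the separated molecules at ωB97M-V/def2-TZVP//B3LYP-D3(BJ)/def2-SVP in the gas phase.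

For dissolved species, the standard state of a free energy is a fixed reference concentration assigned to every molecule, in place of a reference pressure. Moved to that state, the harmonic treatment comes to a 21.8 kcal/mol barrier in free energy (harmonic, 1 M) above the separated molecules at ωB97M-V/def2-TZVP//B3LYP-D3(BJ)/def2-SVP in the gas phase. The low-mode treatment comes to a 22.6 kcal/mol barrier in free energy (low modes after Grimme, 1 M) above the separated molecules at ωB97M-V/def2-TZVP//B3LYP-D3(BJ)/def2-SVP in the gas phase.

Now the level of theory. Level after level on the same structures (the saddle point and the minima on both sides, from B3LYP-D3(BJ)/def2-SVP), the barrier in electronic energy above the separated molecules in the gas phase reads 4.1 kcal/mol at B3LYP-D3(BJ)/def2-SVP, 3.9 kcal/mol at B3LYP-D3(BJ)/6-31G(d), 2.7 kcal/mol at PBE0-D3(BJ)/def2-SVP and 9.4 kcal/mol at ωB97M-V/def2-TZVP. Set against B3LYP-D3(BJ)/def2-SVP, B3LYP-D3(BJ)/6-31G(d)//B3LYP-D3(BJ)/def2-SVP moves the barrier, counted from the separated molecules, by 0.2 kcal/mol: the two values count as about the same; both barriers are in electronic energy in the gas phase. Set against B3LYP-D3(BJ)/def2-SVP, PBE0-D3(BJ)/def2-SVP//B3LYP-D3(BJ)/def2-SVP lowers the barrier, counted from the separated molecules, by 1.4 kcal/mol; both barriers are in electronic energy in the gas phase.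

That leaves where the step leads. The path has a -39.3 kcal/mol reaction energy in electronic energy between the minima at the two ends of the path at ωB97M-V/def2-TZVP//B3LYP-D3(BJ)/def2-SVP in the gas phase. The same path shows a -35.0 kcal/mol reaction energy in electronic energy between the minima at the two ends of the path at B3LYP-D3(BJ)/def2-SVP in the gas phase. The reaction has a -51.1 kcal/mol reaction energy in electronic energy between the separate, relaxed molecules of the two sides at ωB97M-V/def2-TZVP//B3LYP-D3(BJ)/def2-SVP in the gas phase. The blind forecast of -42.0 kcal/mol for the reaction energy in electronic energy between the separate, relaxed molecules of the two sides at ωB97M-V/def2-TZVP//B3LYP-D3(BJ)/def2-SVP in the gas phase was 9.1 kcal/mol too high.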